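Which bonds have to be made and broken in `O=C[C@]1(Br)C[C@H:6]2[CH:5]=[CH:8][C@@H:9]1[C:7](=O)[O:1]2>>O=[C:7]=[O:1].O=C[C@]1(Br)C[CH:6]=[CH:5][CH:8]=[CH:9]1`? Two bonds break, C9-C7 and C6-O1, and no new bond links atoms that were apart. The step drawn here, read from left to right, is a retro-Diels-Alder loss of carbon dioxide from the bicyclic adduct of a 2-pyrone and an alkene.

What do you have on the left? One molecule, `O=C[C@]1(Br)C[C@H:6]2[CH:5]=[CH:8][C@@H:9]1[C:7](=O)[O:1]2`, and it is a bicycle. Its carbocycle has six ring atoms, and a lactone bridge spans that ring. Where does the bridge run? From C9 through the carbonyl carbon C7 and the ring oxygen O1 to C6. C7 carries a further oxygen as its carbonyl oxygen. C6 and C9 each carry one hydrogen. What stands beside them in the ring? C6 has a methylene neighbour, and C9 has the carbon that bears the bromine and the formyl group. On the other side, C5 and C8 form the ring's double bond, with one hydrogen on each.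

And on the right? You now have two molecules. `O=[C:7]=[O:1]` is carbon dioxide, built from C7, O1 and the carbonyl oxygen, and O1-C7 rises to a double bond. `O=C[C@@]1(Br)[CH:9]=[CH:8][CH:5]=[CH:6]C1` is the remaining carbon ring, now a cyclohexadiene. C9-C8 rises to a double bond, C5-C6 rises to a double bond, and C8-C5 drops to a single bond.

Each reaction energy is taken between the separate, relaxed molecules of the two sides; the comparison is of electronic energies in the gas phase; one set of geometries, optimised at B3LYP-D3(BJ)/def2-SVP, serves both levels. From M06-2X/def2-TZVP to ωB97M-V/def2-TZVP this step's reaction energy goes from -7.9 kcal/mol to -5.7 kcal/mol: the reaction energy shifts by +2.2 kcal/mol. For this class (384 counted steps), the median shift is +1.8 kcal/mol and eight of ten fall between +1.4 kcal/mol and +2.4 kcal/mol; this step, one of those counted, lies inside that span. As to a further step of the class, its reaction energy at M06-2X/def2-TZVP plus 1.8 kcal/mol stands for the one at ωB97M-V/def2-TZVP, allowing 0.6 kcal/mol, that span's farthest reach from its median; the margin tells how well the one level can stand in for the other in this class, not how accurate either is. On this step: -7.9 kcal/mol plus 1.8 kcal/mol gives -6.1 kcal/mol, against -5.7 kcal/mol at ωB97M-V/def2-TZVP; the difference, 0.4 kcal/mol, is inside the margin.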